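A: Start with what is drawn. The reactant is `C[C:6](=[CH:3]/N)/[C:5](N)=[CH:9]/O`, a chain of four carbons, C3, C6, C5 and C9. C3 carries an amino group, C6 a methyl group, C5 a second amino group and C9 a hydroxy group.

B: And the product?

A: It is `C[C:6]1=[C:5](N)[C@H:9](O)[C@@H:3]1N`. The two ends of the chain are joined, so a ring of four carbons closes. C9-C3 forms. C6-C3 drops to a single bond and C5-C9 drops to a single bond. C5-C6 rises to a double bond. The reacting atoms form a ring of four atoms at the transition state.

B: What would one expect from the structures alone?

A: The forecaster reasoned that the amino and hydroxy groups stabilize the open chain. It reasoned that closing the ring should cost this stabilization, and that only one new single bond would be gained in return. The forecaster concluded that the product should be the less stable side. A transition state close to the product was therefore expected, that is, a late one.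

B: And the course of the path?

A: The forecaster pictured the turning of the two ends and the making of the bond as a single motion. It expected no intermediate, hence one stage. For the height, the forecaster thought that the unsubstituted closure should set the scale. It reasoned that the groups on the chain ends would trim the barrier somewhat, while the unfavourable reaction energy would keep it up.

B: Then the conventions, ahead of any number.

A: On the energies, barriers are counted from the minimum at the reactant end of the path; unless something else is named they are given in electronic energy, in the gas phase, at B3LYP-D3(BJ)/def2-SVP. On the bonds, charges are IAO charges and bond orders are Wiberg bond orders in the IAO basis.

B: Where do the two chain ends stand in the middle of the stretch?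

A: The calculation gives a point there: at 50% of the stretch of the path in which the bonds change the electronic energy at B3LYP-D3(BJ)/def2-SVP in the gas phase is 38.1 kcal/mol above the minimum at the reactant end of the path, with C9-C3 at 2.31 Å (bond order 0.36).

B: Where does the top lie?

A: According to the calculation, the transition state lies at 57% of the stretch of the path in which the bonds change. On the position: the blind forecast that the transition state would be late does not hold: judged by how far the bond changes have come, the transition state is central.

B: How high is the top?

A: The calculation gives a barrier of 39.2 kcal/mol in electronic energy above the minimum at the reactant end of the path at B3LYP-D3(BJ)/def2-SVP in the gas phase. Energies on the same geometries at the second level give a barrier of 41.0 kcal/mol in electronic energy above the minimum at the reactant end of the path at ωB97M-V/def2-TZVP//B3LYP-D3(BJ)/def2-SVP in the gas phase.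

B: What of the guessed height?

A: On that count, the blind forecast of 38.0 kcal/mol for the barrier in electronic energy above the minimum at the reactant end of the path at B3LYP-D3(BJ)/def2-SVP in the gas phase came out 1.2 kcal/mol too low, which counts as a hit.

B: Now look at the ring at the product end of the stretch, again at the distance between the former chain ends.

A: The calculation finds that at 99% of the stretch of the path in which the bonds change the electronic energy at B3LYP-D3(BJ)/def2-SVP in the gas phase is 21.0 kcal/mol above the minimum at the reactant end of the path, with C9-C3 at 1.69 Å (bond order 0.86).

B: What remains is the shape of the path between the two ends.

A: On the shape, the blind forecast that the path would run in one stage holds: the path has a single stage.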